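`C[C:7]#[N+:5][C-:8](c1ccc(Br)cc1)[CH:10]=[C:6](C)[CH3:4]`

Bonds to make and break: H4-C7 forms and H4-C4 breaks, in `C[C:7]#[N+:5][C-:8](c1ccc(Br)cc1)[CH:10]=[C:6](C)[CH3:4]>>C/[CH:7]=[N:5]/[C:8](c1ccc(Br)cc1)=[CH:10]\[C:6](C)=[CH2:4]`. As drawn, from left to right, this step is a [1,6] shift of hydrogen from a methyl group, cis to the dipole on the far carbon of the vinyl group, to the nitrile carbon of a C-vinyl nitrile ylide, giving a 2-azatriene.

Note to self, start with the reactant as drawn. N5 is the central atom of the ylide and carries the formal plus charge, with a triple bond to C7 on one side and a single bond to C8 on the other. C8 carries the formal minus charge. C7 bears one methyl group and nothing else. C8 bears a para-bromophenyl ring and the vinyl carbon C10. C10 bears one hydrogen and has a double bond to C6. C6 carries two methyl groups, and one of these is C4, the carbon that holds H4 in the reactant.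

Count the chain that H4 has to span: C4, C6, C10, C8, N5, C7, six atoms from the carbon that loses it to the carbon that takes it. The other carbon-carbon bonds of that chain change as well. C4-C6 rises to a double bond, C6-C10 drops to a single bond, and C10-C8 rises to a double bond.

What is new in the product: the formal charges are gone, C4 is a terminal methylene, C7 bears the former H4 beside its methyl group and has a double bond to nitrogen, and C8 has its double bond to C10.

Geometries from B3LYP-D3(BJ)/def2-SVP; on them electronic energies in the gas phase, barriers from the reactant at its lowest located minimum. This step's barrier reads 15.0 kcal/mol at M06-2X/def2-TZVP and 14.2 kcal/mol at ωB97M-V/def2-TZVP, a move by -0.8 kcal/mol. Among the 166 steps of its class computed alike the median move is -1.0 kcal/mol; between -1.5 kcal/mol and -0.7 kcal/mol lie eight of ten: this step lies inside that span. The ωB97M-V/def2-TZVP barrier of a next step computed alike is estimated from its M06-2X/def2-TZVP barrier by adding the class's median, and 0.5 kcal/mol is the allowance: for eight of ten or more of the counted steps the allowance was enough. Left as it stands, this step's 15.0 kcal/mol at M06-2X/def2-TZVP lies 0.8 kcal/mol from its barrier at ωB97M-V/def2-TZVP; with the median added the sum reads 14.0 kcal/mol and misses by 0.2 kcal/mol: within the allowance. This step belongs to the 166 steps counted.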